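Start with the ring of five reacting atoms at the transition state, the ring in which the bonds change, and take its atoms from the reaction as drawn: `c1ccc([N+:1](=[CH2:3])[O-:9])cc1.N#CC[CH:8]=[CH2:7]>>N#CC[C@H:8]1[O:9][N:1](c2ccccc2)[CH2:3][CH2:7]1`. Which atoms are they? You can walk round them like this: N1, O9, C8, C7, C3 and back to N1. Three of them come from the nitrone on the left. N1 carries the phenyl group and a formal positive charge, O9 is bound to N1 and carries a formal negative charge, and C3 is the methylene end, double-bonded to N1. The other two come from the alkene. C7 is its terminal methylene carbon, and C8 is the carbon at the other end of the double bond, holding the cyanomethyl group.

What has to happen? Look at the two ends of the nitrone, C3 and O9, and at the two carbons of the alkene. The product shows you the pairing: C3 is joined to C7, and O9 is joined to C8. So C3-C7 forms and O9-C8 forms in the same step. C3-N1 drops to a single bond, and C7-C8 drops to a single bond. N1-O9 is drawn as a single bond on both sides of the arrow.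

And the formal charges? They are gone, and the product as drawn is neutral. What do you have at the end? An isoxazolidine: a saturated ring of five atoms, with the phenyl group on N1 and the cyanomethyl group on C8. Notice which way round the alkene has added: O9 sits on the substituted carbon C8, and C3 on the unsubstituted carbon C7. C8 carries four different groups in the product, and one configuration is drawn there. Nothing changes at the cyano group or the phenyl group as drawn. The transition state of this step is exo.

How high is the barrier to all this?

Energies are electronic, at B3LYP-D3(BJ)/def2-SVP; the barrier is counted from the complex of the two partners; each number in a solvent rests on single points at the gas-phase geometries and is set against the gas phase; 0.5 kcal/mol or less counts as about the same. For this step, the calculation finds a barrier of 9.0 kcal/mol in the gas phase. Acetonitrile raises the barrier by 1.1 kcal/mol in the conductor-like model and raises it by 0.6 kcal/mol in SMD. Toluene raises the barrier by 0.7 kcal/mol in the conductor-like model and raises it by 0.2 kcal/mol in SMD: the second counts as about the same as in the gas phase. Acetonitrile and toluene leave the barrier about where the other does, 0.4 kcal/mol apart, both in the conductor-like model. The charges are IAO charges. The labelled atoms are N1, O9 and C3 of the nitrone and C7 and C8 of the alkene: at them C3-C7 forms, O9-C8 forms, C3-N1 drops to a single bond and C7-C8 drops to a single bond. The labelled atoms bear 0.22 e less charge, whatever its sign, at the transition state than at the reactant end of the path. Of every 100 steps computed alike whose labelled atoms bear over 0.10 e less charge, signs aside, at the transition state, acetonitrile in the conductor-like model lowers the barrier in 31, leaves it about the same in 35 and raises it in 34: this step is one of the 34 with the higher barrier; in SMD acetonitrile raises this step's barrier.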